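`C[C:6](=[CH2:8])[C-:5](c1cccnc1)[N+:7](C)=[CH2:1]`

A: Start at C5: it carries a pyridine ring and the formal negative charge. Next to it stands N7, with a methyl group, the formal positive charge and a double bond to the methylene end C1. On the other side of C5 stands C6, with a methyl group and a double bond to the methylene end C8.

B: So C1 and C8 are the two ends of a chain of five atoms, with N7, C5 and C6 between them. Draw the step.

A: `C[C:6](=[CH2:8])[C-:5](c1cccnc1)[N+:7](C)=[CH2:1]>>C[C:6]1=[C:5](c2cccnc2)[N:7](C)[CH2:1][CH2:8]1`

B: Which bonds change as drawn?

A: C1-C8 forms. N7-C1 drops to a single bond, C6-C8 drops to a single bond, and C5-C6 rises to a double bond. The pyridine ring and the two methyl groups keep their places on C5, C6 and N7. The product is a neutral ring with five members, nitrogen among them.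

A: The step drawn here, read from left to right, is a 1,5-electrocyclisation of a C-vinyl azomethine ylide.

B: Then three things are open. How high is the barrier to this closure? Does one saddle point give one number, or several, once its energy is evaluated in other ways? And where does the step end in energy?

A: Take the barrier. The level is ωB97M-V/def2-TZVP//B3LYP-D3(BJ)/def2-SVP in the gas phase, the energies are given in electronic energy and a barrier is counted from the reactant at its lowest located minimum, unless something else is named. Here the calculation finds a 10.2 kcal/mol barrier above the reactant at its lowest located minimum, in electronic energy at ωB97M-V/def2-TZVP//B3LYP-D3(BJ)/def2-SVP in the gas phase.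

B: That is one number for one saddle point. What do other levels give on the same geometries?

A: With the saddle point and the minima on both sides kept as optimised at B3LYP-D3(BJ)/def2-SVP, the barrier in electronic energy above the reactant at its lowest located minimum in the gas phase comes to 11.5 kcal/mol at B3LYP-D3(BJ)/def2-SVP, 11.8 kcal/mol at B3LYP-D3(BJ)/def2-TZVP, 11.2 kcal/mol at ωB97X-D/def2-TZVP and 10.2 kcal/mol at ωB97M-V/def2-TZVP.

B: The geometries come from the first level in that row. What is the shift of the barrier against it?

A: Going from B3LYP-D3(BJ)/def2-SVP to B3LYP-D3(BJ)/def2-TZVP//B3LYP-D3(BJ)/def2-SVP, in electronic energy in the gas phase, moves the barrier, counted from the reactant at its lowest located minimum, by 0.3 kcal/mol: the two values count as about the same.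

B: And for the third level in that row?

A: Going from B3LYP-D3(BJ)/def2-SVP to ωB97X-D/def2-TZVP//B3LYP-D3(BJ)/def2-SVP, in electronic energy in the gas phase, moves the barrier, counted from the reactant at its lowest located minimum, by 0.3 kcal/mol: the two values count as about the same.

B: Now the end of the path. Where does the closure lead?

A: The closure has a reaction energy that comes to -52.1 kcal/mol between the minima at the two ends of the path, in electronic energy at ωB97M-V/def2-TZVP//B3LYP-D3(BJ)/def2-SVP in the gas phase.

B: And on the level of the geometries?

A: The step has a reaction energy that comes to -46.3 kcal/mol between the minima at the two ends of the path, in electronic energy at B3LYP-D3(BJ)/def2-SVP in the gas phase.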